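At the reactant end of the path stand two partners, and no bond joins them yet. The step as drawn is `[CH:3]#[N+:7][S-:9].C/[CH:2]=[N:4]/c1ccc([N+](=O)[O-])cc1>>C[C@H:2]1[CH:3]=[N:7][S:9][N:4]1c1ccc([N+](=O)[O-])cc1`. The step drawn here, read from left to right, is a 1,3-dipolar cycloaddition of a nitrile sulfide to an imine. This way round is one of two ways in which these two partners could add; calculation alone does not settle which way such partners take in an experiment.

One partner is `[CH:3]#[N+:7][S-:9]`. Here C3 carries a hydrogen and is joined to N7 by a triple bond; N7 bears a positive formal charge, and S9 at the other end bears a negative one. The other partner is `C/[CH:2]=[N:4]/c1ccc([N+](=O)[O-])cc1`. Here C2 carries a methyl group and a hydrogen and is joined to N4 by a double bond, and N4 carries a benzene ring with a nitro group at the para position.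

Now read the drawn product against these two structures. C3 is bonded to C2 there, and S9 is bonded to N4, so two bonds form: C3-C2 and S9-N4. C3-N7 is drawn as a double bond in the product, where the partner has a triple bond, and C2-N4 drops to a single bond. The formal charges on N7 and S9 are gone from the drawing. The product as drawn holds a five-membered ring with one sulfur and two nitrogens in it.

Numbers come in from here on, and two conventions go with them. The setting, unless another is named: electronic energy, B3LYP-D3(BJ)/def2-SVP, the gas phase, with a barrier measured from the complex of the two partners. Charges are IAO charges and bond orders are Wiberg bond orders in the IAO basis.

The two pairs of atoms to watch are C3 with C2 and S9 with N4, the pairs that the drawn product joins. How far apart do they stand, and what energy goes with that place on the path? Once 1% of the stretch of the path in which the bonds change lies behind, the electronic energy at B3LYP-D3(BJ)/def2-SVP in the gas phase has come to 12.3 kcal/mol above the complex of the two partners; C3-C2 measures 2.59 Å (bond order 0.06), S9-N4 measures 2.94 Å (0.04).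

Somewhere between the two ends of the path stands the transition state, the top of the climb. Where does the transition state lie? The transition state lies at 31% of the stretch of the path in which the bonds change. How high does it stand? The climb comes out as a barrier of 19.8 kcal/mol in electronic energy above the complex of the two partners at B3LYP-D3(BJ)/def2-SVP in the gas phase. Beside it stands a barrier of 23.9 kcal/mol in electronic energy above the complex of the two partners at ωB97M-V/def2-TZVP//B3LYP-D3(BJ)/def2-SVP in the gas phase.

Two bonds are forming at that point, C3-C2 and S9-N4. How far have they come at the transition state? The two forming bonds have made 33% of their change in bond order at the transition state, on average: by that measure (under 40% early, over 60% late) it is early; where it lies on the way, in per cent of the stretch, is another measure. Which of the two has come further? At the transition state, S9-N4 is less advanced than C3-C2.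

Do C3-C2 and S9-N4 change together or one after the other? Along the path S9-N4 lags behind C3-C2. Where along the stretch does each reach the midpoint of its change? C3-C2 has made half of its change by 35% of the stretch of the path in which the bonds change, and S9-N4 has made half of its change by 54% of that stretch. Along the path the bonds change in one stage.

The next place to read lies on the product side of the transition state, and the atoms to look at are again C3 and C2, then S9 and N4. Once 49% of the stretch of the path in which the bonds change lies behind, the electronic energy at B3LYP-D3(BJ)/def2-SVP in the gas phase has come to 12.3 kcal/mol above the complex of the two partners; C3-C2 measures 1.67 Å (bond order 0.80), S9-N4 measures 2.68 Å (0.40). At 49% of that stretch the path is not yet at its end: the energy there lies 31.8 kcal/mol above the minimum at the product end of the path. The calculation finds a reaction energy of -19.5 kcal/mol in electronic energy between the minima at the two ends of the path at B3LYP-D3(BJ)/def2-SVP in the gas phase. On the same geometries the more reliable ωB97M-V/def2-TZVP gives this step a reaction energy of -28.1 kcal/mol.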